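`COc1cc[c:2](-[c:8]2[n:1][o:9][c:4](=O)[o:3]2)cc1>>COc1cc[c:2]([N:1]=[C:8]=[O:3])cc1.O=[C:4]=[O:9]`

`COc1cccc[c:2]1-[c:8]1[n:1][o:9][c:4](=O)[o:3]1>>COc1cccc[c:2]1[N:1]=[C:8]=[O:3].O=[C:4]=[O:9]`

Read from left to right, both reactions drawn here are of one class: each is a loss of carbon dioxide from a dioxazolone to an isocyanate (the Lossen type).

Same in both: a five-membered dioxazolone ring built from C8, N1, O9, C4 and O3, with a benzene ring attached to C8 through C2. Going round the ring, C8 carries a double bond to N1, N1 is bonded to O9, O9 to C4, C4 to O3, and O3 closes back onto C8. C4 also bears a carbonyl oxygen outside the ring. The bond changes are identical for the 4-methoxyphenyl member and the 2-methoxyphenyl member: C2-N1 forms, while C2-C8, N1-O9 and C4-O3 break. C8-O3 rises to a double bond, and O9-C4 rises to a double bond. The one change between the two is the place of the methoxy group on the benzene ring. In the 4-methoxyphenyl member it sits on the ring carbon opposite C2, further off from the bonds that change. In the 2-methoxyphenyl member it sits on the ring carbon right next to C2, an atom that gains one bond and loses another. Products in both: an aryl isocyanate, with C2 now on N1 and the chain N1, C8, O3, plus carbon dioxide, which holds C4, O9 and the old carbonyl oxygen.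

Both members' barriers are counted from the reactant at its lowest located minimum; at 1.0 kcal/mol or less a gap counts as too close to call; all barriers here are electronic energies from one level, B3LYP-D3(BJ)/def2-SVP; no structure is optimised anew in the solvent model: the geometries are the gas-phase ones.

The 4-methoxyphenyl member's barrier stands at 41.5 kcal/mol and the 2-methoxyphenyl member's at 39.2 kcal/mol in the gas phase, a gap of 2.3 kcal/mol with the 2-methoxyphenyl member as the lower.

The barriers in a conductor-like polarizable continuum model of acetonitrile are 39.6 kcal/mol for the 4-methoxyphenyl member and 38.1 kcal/mol for the 2-methoxyphenyl member; the 2-methoxyphenyl member's is the lower by 1.5 kcal/mol.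

From the gas phase to the conductor-like model of acetonitrile the 4-methoxyphenyl member's barrier moves by -1.9 kcal/mol and the 2-methoxyphenyl member's by -1.1 kcal/mol: the gap (the 2-methoxyphenyl member's barrier less the 4-methoxyphenyl member's) goes from -2.3 kcal/mol to -1.5 kcal/mol and so moves by 0.8 kcal/mol.

Across 269 counted pairs of 190 reactions in this class, barriers move by 0.7 kcal/mol in the median, gaps by 0.4 kcal/mol, each taken without its sign; in eight of ten pairs the gap moves by 0.9 kcal/mol at most; where the gap is called in the gas phase, in 63 pairs, the order holds in the conductor-like model of acetonitrile in 51, turns in none and is too close to call in 12; this pair is among those counted.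

With a further pair of the class in view, the gap in the conductor-like model of acetonitrile is usually found within 0.9 kcal/mol of the gap in the gas phase; a single barrier moves further, though by less than twice as much: 0.7 kcal/mol in the median against 0.4 kcal/mol; the 0.9 kcal/mol comes from the spread of the gaps' moves and says nothing of the error of the continuum model.

Here the gap moves by 0.8 kcal/mol, which is within the allowance of 0.9 kcal/mol; the 2-methoxyphenyl member has the lower barrier in the gas phase and in the conductor-like model of acetonitrile alike: the order holds.

How often such an estimate holds was counted on some computed cases of the class; for further cases it may hold less often.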